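What happens in the step `FC(F)(F)[C:7]#[N+:1][O-:2].CO[C:8]1=[CH:4]CCC1=O>>CO[C@:8]12C(=O)CC[C@H:4]1[C:7](C(F)(F)F)=[N:1][O:2]2`, and how high is its barrier?

Two bonds have to be made, C7-C4 and O2-C8, and no bond is broken outright. C7-N1 drops to a double bond, and C4-C8 drops to a single bond.

The nitrile oxide `[O-:2][N+:1]#[C:7]C(F)(F)F` supplies a chain of three atoms. C7 carries the trifluoromethyl group and is joined by a triple bond to N1; N1 bears a formal positive charge and is bonded to O2, which bears a formal negative charge. The ends of this chain are C7 and O2, and these are the atoms that take up the new bonds.

The cyclopentenone `CO[C:8]1=[CH:4]CCC1=O` supplies two carbons. Its carbocycle has five atoms: C8, C4, two methylene groups and the ketone carbon. C8 carries the methoxy group and is bonded to the ketone carbon; C4 carries one hydrogen and is bonded to a methylene group. The double bond between them is the one that reacts, and the ketone stays as drawn.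

Reading the labels across the arrow gives the orientation: C7 goes to C4, the carbon with the hydrogen, and O2 goes to C8, the carbon with the methoxy group. C8 in the product `CO[C@@:8]12[O:2][N:1]=[C:7](C(F)(F)F)[C@@H:4]1CCC2=O` holds four groups and no hydrogen: the methoxy oxygen, O2, the ketone carbon and C4. C4 holds C7, C8, its hydrogen and a methylene carbon. Both are drawn with a defined configuration. The old carbocycle and the new ring, made up of C4, C7, N1, O2 and C8, share C4-C8, and the formal charges on N1 and O2 are gone. C7 keeps the trifluoromethyl group.

All of these changes belong to the same step, and at the saddle point the reacting atoms form a ring of five atoms.

Each number in a solvent rests on single points at the gas-phase geometries, in electronic energy at B3LYP-D3(BJ)/def2-SVP, and is set against the gas phase; the barrier is counted from the complex of the two partners; up to 0.5 kcal/mol counts as about the same. The calculation gives the step a barrier of 8.2 kcal/mol in the gas phase. The conductor-like model raises the barrier by 0.6 kcal/mol in acetonitrile and raises it by 0.3 kcal/mol in toluene: the second counts as about the same as in the gas phase. SMD raises the barrier by 0.7 kcal/mol in acetonitrile and raises it by 0.7 kcal/mol in toluene. For each solvent the two continuum models, the conductor-like one and SMD, give barriers within 0.5 kcal/mol of each other. Charges are IAO charges. The labelled atoms are C7, N1 and O2 of the nitrile oxide and C8 and C4 of the cyclopentenone double bond; at them C7-C4 and O2-C8 form, C7-N1 drops to a double bond and C4-C8 drops to a single bond. The labelled atoms bear about as much charge, whatever its sign, at the transition state as at the reactant end of the path. Take 100 steps computed alike whose labelled atoms bear about as much charge, signs aside, at the transition state: acetonitrile in the conductor-like model lowers the barrier in 48 of them, leaves it about the same in 35 and raises it in 17; this step is among the 17 with the higher barrier; in SMD acetonitrile raises this step's barrier.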